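A: Which groups sit next to the metal in this step? Here it is. `O=C1C=C2CCCC[C@H]2[C:5](=[O:7])CC1.[IrH+:6]1<-2<-3<-4<-5(<-[c]6(C)[c]2([c]3([c-]4(C)[c]65C)C)C)<-[NH:1](CC[O:4]1)C>>O=C1C=C2CCCC[C@H]2[C@H:5]([OH:7])CC1.[Ir+:6]1<-2<-3<-4<-5([O:4]CC[N:1]1C)<-[c-]1(C)[c]5([c]2(C)[c]4(C)[c]31C)C`

B: At the start Ir6 holds pentamethylcyclopentadienyl and an amino alkoxide. An arrow in the drawing marks a ligand atom that lends electrons to the metal, and arrows from neighbouring carbons stand together for one side-on hold. H6 sits on Ir6 and H1 on N1, while the ketone carbon C5 and its O7 belong to a seven-membered ring fused to a six-membered ring.

A: What happens here?

B: What happens here is the reduction of a carbonyl group by an iridium hydride and the amine bound beside it. By the drawing, C5-H6 and O7-H1 form while Ir6-H6 and N1-H1 break. This is one step of the cycle, from a complex taken as formed. The two drawn molecules form a single complex at the start and at the end. Behind both energies and geometries stands a neural network potential named OrbMol v2. The whole is neutral, as the charges drawn on the metal and on its ring cancel.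

A: How did the forecast reason?

B: The forecaster had the drawing, the kind of step, the method and a note on the starting form, but no number. The forecaster read Ir6 as a saturated, electron-rich hydride, with the methylated ring and the alkoxide arm both pushing density onto the metal and making H6 quite hydridic. H1 on N1 looked mildly acidic and was taken to be hydrogen-bonded to O7 from the outset, which left the barrier without any help from capture energy. The transfer was pictured as outer-sphere, concerted and asynchronous, with H6 reaching C5 first and H1 following to O7 with little resistance. The ketone at C5 seemed a modest electrophile, a plain dialkyl one apart from the enone, and its branched ring-fusion neighbour and seven-membered ring added some crowding against the methylated ring, though the cyclic arrangement stayed easy, so a fairly low barrier was the call. The forecaster reasoned that losing hydride left the metal a formally unsaturated amido species, a costly change that donation from nitrogen and oxygen lone pairs relieved, and it judged that the new alcohol kept a hydrogen bond, so the bonds formed roughly balanced those lost and the step looked a little uphill. From a near-neutral step it expected a central saddle with the hydride still somewhat nearer the metal.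

A: And the calculation?

B: OrbMol v2 imitates ωB97M-V/def2-TZVPD; a small network taught at this level on similar steps corrected its electronic energies. Electronic energies hold no zero-point energy, and a hydrogen moves in this step. Counting starts at the starting minimum, with gas-phase electronic energy. The path passes through a saddle point 18.6 kcal/mol above the start. One conformer and arrangement of the partners was followed, and a lower one may exist. On the barrier the forecaster named 10.0 kcal/mol, which is 8.6 kcal/mol too low. The step ends 3.8 kcal/mol above its start. The guess for end minus start, 2.0 kcal/mol, proved 1.8 kcal/mol too low. The profile also gives a barrier that comes to 14.8 kcal/mol for the way back.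

A: What does the transition state look like?

B: At the saddle point the hydride lies nearer to carbon than to the metal but still bridges both, and the proton is on the move. Ir6-H6 is 1.60 Å in the first minimum and 1.92 Å at the saddle point. For Ir6-H6 at the transition state the forecast stood at 1.72 Å, 0.20 Å too short. At the saddle point C5-H6 is 1.21 Å, in the second minimum 1.10 Å. The guess for C5-H6 in the transition state, 1.52 Å, proved 0.31 Å too long. At the saddle point the angle Ir6-H6-C5 comes to 149°.

A: Where does H1 go?

B: In the first minimum N1-H1 is 1.02 Å, at the transition state 1.18 Å. In the second minimum O7-H1 is 0.98 Å. The saddle-point length of O7-H1 is left out, as the method fixes it less well.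

A: What becomes of the ketone and of the bonds on the metal?

B: O7-C5 is 1.21 Å in the first minimum, 1.33 Å at the saddle and 1.42 Å in the second minimum. Ir6-N1 passes from 2.15 Å in the first minimum to 2.10 Å in the transition state and to 1.96 Å in the second minimum. Ir6-O4 passes from 2.08 Å through 2.02 Å in the transition state to 1.97 Å.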